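`C/[CH:1]=[CH:6]/[CH:8]=[CH2:4].FC(F)[CH:5]=[O:7]`

One group is exchanged between these two reactions, and it sits on C5, the carbonyl carbon of the aldehyde. In one member C5 carries a difluoromethyl group, in the other a 2-chlorophenyl group. The diene is the same in both. Drawn with labels, the difluoromethyl member is `C/[CH:1]=[CH:6]/[CH:8]=[CH2:4].FC(F)[CH:5]=[O:7]>>C[C@@H:1]1[CH:6]=[CH:8][CH2:4][O:7][C@@H:5]1C(F)F`, and the 2-chlorophenyl member is `C/[CH:1]=[CH:6]/[CH:8]=[CH2:4].Clc1ccccc1[CH:5]=[O:7]>>C[C@@H:1]1[CH:6]=[CH:8][CH2:4][O:7][C@@H:5]1c1ccccc1Cl`.

What happens in these structures? C1-C5 forms between the diene terminus C1 and the carbonyl carbon, and C4-O7 forms in the same step between the other terminus C4 and the carbonyl oxygen. The result is a ring of six atoms. C6-C8 rises to a double bond, and C1-C6, C4-C8 and C5-O7 drop to single bonds. The exchanged group stands directly on an atom that gains a bond, and O7, next to C5, takes the other new bond.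

Does the exchange of this group touch the barrier, and how far? Throughout, unless something else is named, barriers are counted from the separated molecules and given in electronic energy, in the gas phase, at ωB97M-V/def2-TZVP//B3LYP-D3(BJ)/def2-SVP. For this pair, going from the 2-chlorophenyl member to the difluoromethyl member lowers the barrier in electronic energy above the separated molecules at ωB97M-V/def2-TZVP//B3LYP-D3(BJ)/def2-SVP in the gas phase by 4.6 kcal/mol, from 25.2 kcal/mol to 20.6 kcal/mol.

What do the two transition states look like? Each is endo, with the reacting atoms in a ring of six. The bond orders are of Wiberg's kind, in the IAO basis, at B3LYP-D3(BJ)/def2-SVP. The bond on the carbon that carries the group is C1-C5, and the question opens there. Read side by side, the two members are about the same in the mean share of their change in bond order that the two forming bonds have made and the share of its change in bond order that C1-C5 has made, all at the transition state.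

Next comes the bond at the oxygen. How far has C4-O7 come in each member? In the calculation, the share of its change in bond order that C4-O7 has made at the transition state of the 2-chlorophenyl member, 46%, is larger than that at the transition state of the difluoromethyl member, 34%. Inside the 2-chlorophenyl member, at the transition state of the 2-chlorophenyl member, C4-O7 and C1-C5 are about equally far along.

How evenly do the two forming bonds change? Computed side by side, the synchronicity at the transition state of the 2-chlorophenyl member, 0.95, is larger than that at the transition state of the difluoromethyl member, 0.85.

Where on the path do the transition states stand? The transition state is central in both members.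

And where does each reaction end? With the ring closed, the reaction energy in electronic energy between the separate, relaxed molecules of the two sides at ωB97M-V/def2-TZVP//B3LYP-D3(BJ)/def2-SVP in the gas phase for the 2-chlorophenyl member, -25.3 kcal/mol, is higher than that for the difluoromethyl member, -32.2 kcal/mol.

Does the progress of C4-O7 at the transition state go along with the barrier in this pair?

In this pair the lower barrier in electronic energy above the separated molecules at ωB97M-V/def2-TZVP//B3LYP-D3(BJ)/def2-SVP in the gas phase goes with the smaller share of its change in bond order that C4-O7 has made at the transition state.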